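`C[C@@H:8]1[CH:3]=[C:9](C2CC2)[CH2:6][S:7]1(=O)=O>>C/[CH:8]=[CH:3]/[C:9](C1CC1)=[CH2:6].O=[S:7]=O`

`C[C@H:8]1[CH:3]=[C:9](C2CCC2)[CH2:6][S:7]1(=O)=O>>C/[CH:8]=[CH:3]/[C:9](C1CCC1)=[CH2:6].O=[S:7]=O`

Each of the two reactions drawn here, read from left to right, is a cheletropic loss of sulfur dioxide from a 3-sulfolene to a diene.

In both members the starting molecule is a five-membered ring of four carbons and one sulfur, and the sulfur carries two oxygens. Around the ring the atoms run S7, C8, C3, C9, C6 and back to S7. C8 bears a methyl group and one hydrogen, C3 bears one hydrogen, C6 bears two hydrogens, and a double bond joins C3 to C9. The reacting bonds are the same in both members: C8-S7 and C6-S7 break, so S7 is released with its two oxygens, and no new pair of atoms is joined. In the remaining carbon chain, C3-C9 drops to a single bond, C8-C3 rises to a double bond and C9-C6 rises to a double bond. The one group that is changed stands on C9: a cyclopropyl ring in the cyclopropyl member, a cyclobutyl ring in the cyclobutyl member, attached through one of its carbons. C9 is next to C6, whose bond to S7 breaks, and C3 lies between C9 and C8. The products are sulfur dioxide and an open-chain diene, with a terminal methylene at C6, the methyl group on C8 and the changed group still on C9.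

Which barrier is the lower is said only for gaps over 1.0 kcal/mol; the barriers are given in electronic energy, all of them at B3LYP-D3(BJ)/def2-SVP; each structure is the one optimised in the gas phase, with the solvent model added by a single-point calculation; both members' barriers are counted from the reactant at its lowest located minimum.

For the cyclopropyl member the barrier in the gas phase is 18.3 kcal/mol, for the cyclobutyl member it is 19.7 kcal/mol, a gap of 1.4 kcal/mol with the cyclopropyl member as the lower.

The cyclopropyl member comes to a barrier of 19.0 kcal/mol in a conductor-like polarizable continuum model of acetonitrile, the cyclobutyl member to one of 20.1 kcal/mol: the cyclopropyl member has the lower barrier, by 1.1 kcal/mol.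

Going from the gas phase to the conductor-like model of acetonitrile, the barrier of the cyclopropyl member moves by +0.7 kcal/mol, that of the cyclobutyl member by +0.4 kcal/mol; the gap between the two, counted as the cyclobutyl member's barrier less the cyclopropyl member's, changes from +1.4 kcal/mol to +1.1 kcal/mol, by 0.3 kcal/mol.

For the 397 pairs counted in this class, which 293 reactions make up, 0.9 kcal/mol is the median size of a barrier's move and 0.7 kcal/mol that of a gap's; eight of ten gaps move by 1.5 kcal/mol or less; where the gap is called in the gas phase, in 225 pairs, the order holds in the conductor-like model of acetonitrile in 173, turns in 1 and is too close to call in 51; the count takes in this pair too.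

When a further pair of the class is taken up, the estimate of the gap in the conductor-like model of acetonitrile is the gap in the gas phase, to within 1.5 kcal/mol in eight cases of ten; against a gap's 0.7 kcal/mol, a barrier's own median move is 0.9 kcal/mol: more, but not twice as much; how true the continuum model is lies outside these numbers.

For this pair the gap's move is 0.3 kcal/mol: within the 1.5 kcal/mol that covers eight cases of ten; the cyclopropyl member has the lower barrier in the gas phase and in the conductor-like model of acetonitrile alike: the order holds.

How often such an estimate holds was counted on some computed cases of the class; for further cases it may hold less often.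

With the geometries unchanged, a better level, ωB97M-V/def2-TZVP, gives gas-phase barriers of 32.8 kcal/mol for the cyclopropyl member and 34.5 kcal/mol for the cyclobutyl member.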